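Take the bonds you have to make and break in this step: `[H]/[N:7]=[CH:9]\N.C=N[CH:5]([NH2:6])[CH2:8]C>>[H]/[N:6]=[CH:5]/N=C.C[CH2:8][CH:9](N)[NH2:7]`. By its class are meant the steps of two public data sets, computed anew, that share its pattern of bonds formed, broken and changed in order between the same elements.

What has to be made? C9-C8 forms and N7-H6 forms. What has to go? C8-C5 breaks and H6-N6 breaks. Two more bonds change their order: C5-N6 rises to a double bond and C9-N7 drops to a single bond.

Now meet the two molecules. The one on the left is formamidine: C9 carries a hydrogen and an amino group and is double-bonded to N7, which carries one hydrogen of its own. Its partner is built around a saturated carbon, C5, and you can count four different things on it: a hydrogen, the amino group of N6, an ethyl group joined through C8, and a nitrogen that is double-bonded to a methylene carbon. N6 bears two hydrogens, and H6 is one of them. C8 bears two hydrogens and the methyl end of the ethyl group.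

Which atoms take part? Walk from N7 to H6, on to N6, to C5, to C8, to C9 and back to N7: at the saddle point these reacting atoms form a ring of six atoms.

What is new on the right? One product is an open chain in which N6, now with one hydrogen, is double-bonded to C5, and C5 still bears its hydrogen and the nitrogen of the methylene imine. In the other, a geminal diamine, C9 bears the ethyl group, a hydrogen and two amino groups, one of them built on N7 and H6.

On geometries from B3LYP-D3(BJ)/def2-SVP throughout: electronic energies in the gas phase, with barriers from the separated molecules. At M06-2X/def2-TZVP this step's barrier is 74.6 kcal/mol, at ωB97M-V/def2-TZVP 76.4 kcal/mol: a move by +1.8 kcal/mol. In its class, 88 steps computed alike, the same change comes to +1.9 kcal/mol in the median and to between +0.4 kcal/mol and +2.6 kcal/mol in eight of ten: this step lies inside that span. For a next step of this class computed alike: add the class's median to the barrier at M06-2X/def2-TZVP and allow for 1.5 kcal/mol: in eight of ten or more of these steps the sum lay that near the barrier at ωB97M-V/def2-TZVP. This step's own sum, 76.5 kcal/mol, misses its barrier at ωB97M-V/def2-TZVP by 0.1 kcal/mol: within the allowance; with nothing added the two barriers lie 1.8 kcal/mol apart; this step is one of the 88 steps counted.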